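`COC(=O)CC[C@@H:6]([CH2:2]C)[O:9][C:3](SC)=[S:1]>>COC(=O)CC/[CH:6]=[CH:2]\C.CS[C:3](=[O:9])[SH:1]`

`CCC[C@@H:6]([CH2:2]C)[O:9][C:3](SC)=[S:1]>>CCC/[CH:6]=[CH:2]\C.CS[C:3](=[O:9])[SH:1]`

Read from left to right, both reactions drawn here are of one class: each is a Chugaev elimination.

One group is all that separates the (methoxycarbonyl)methyl member from the ethyl member. In both, C6 carries a methylene, and on that methylene hangs the group that gives each member its name. That group sits on no atom that gains or loses a bond, but on a neighbour of one: a methylene stands between it and C6. Everything else is common to the two. Each starting material is a methyl xanthate of a secondary alcohol: C6 carries O9, O9 is bound to C3, and C3 carries a methylsulfanyl group and a double bond to S1. Next to C6 stands C2, which bears a methyl group and H2. S1 takes H2 from C2: H2-S1 forms, while H2-C2 and C6-O9 break. C2-C6 rises to a double bond, O9-C3 rises to a double bond, and C3-S1 drops to a single bond. S1, H2, C2, C6, O9 and C3 make up a ring of six reacting atoms. One product is an alkene, drawn cis, with the methyl group on C2 and the chain on C6; the chain keeps its ester in the (methoxycarbonyl)methyl member. The other product, the same for both, is a small thioacid in which C3 holds the methylsulfanyl group, a double bond to O9, and S1 bearing the former H2.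

Electronic energy and the level B3LYP-D3(BJ)/def2-SVP apply to every barrier here; for either member a barrier is the height above the reactant at its lowest located minimum; two barriers that lie 1.0 kcal/mol or less apart count as too close to call; each structure is the one optimised in the gas phase, with the solvent model added by a single-point calculation.

In the gas phase the calculation gives 36.3 kcal/mol for the (methoxycarbonyl)methyl member and 35.2 kcal/mol for the ethyl member, a gap of 1.1 kcal/mol with the ethyl member as the lower.

In a conductor-like polarizable continuum model of acetonitrile the barrier is 34.9 kcal/mol for the (methoxycarbonyl)methyl member and 33.5 kcal/mol for the ethyl member: the ethyl member has the lower barrier, by 1.4 kcal/mol.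

With the change of medium the (methoxycarbonyl)methyl member's barrier moves by -1.4 kcal/mol and the ethyl member's by -1.7 kcal/mol; taken as the ethyl member's barrier less the (methoxycarbonyl)methyl member's, the gap is -1.1 kcal/mol in the gas phase and -1.4 kcal/mol in the conductor-like model of acetonitrile, a move of 0.3 kcal/mol.

Across 119 counted pairs of 134 reactions in this class, the same change of medium moves a barrier by 1.5 kcal/mol in the median and a pair's gap by 0.6 kcal/mol, sizes without sign; eight of ten gaps move by 1.4 kcal/mol or less; taken over the 86 pairs whose gap is called in the gas phase: the same order in the conductor-like model of acetonitrile in 74, the other order in none, too close to call in 12; this pair is among those counted.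

When a further pair of the class is taken up, the gap in the gas phase stands for the gap in the conductor-like model of acetonitrile, give or take 1.4 kcal/mol in eight cases of ten; a barrier by itself moves by 1.5 kcal/mol in the median, at least twice as far as a gap (0.6 kcal/mol); these numbers are on the change of medium alone, not on how true the continuum model is.

Worked on this pair: a move of 0.3 kcal/mol, within the allowance of 1.4 kcal/mol; the ethyl member has the lower barrier in the gas phase and in the conductor-like model of acetonitrile alike: the order holds.

How often such an estimate holds was counted on some computed cases of the class; for further cases it may hold less often.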